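`CC(=O)/[CH:9]=[N+:8](/C)[O-:5].COCC[C:2]#[CH:3]`

Student: When someone quotes the barrier for this step, which number do they mean?

Tutor: Let us start with the structures and look at the groups on the reacting atoms. C9 carries an acetyl group and a hydrogen, and a double bond joins it to N8. N8 bears a methyl group and a formal positive charge, and O5 on N8 bears a formal negative charge. In the other partner, C2 carries a methoxyethyl chain and C3 carries a hydrogen. The reaction as drawn is `CC(=O)/[CH:9]=[N+:8](/C)[O-:5].COCC[C:2]#[CH:3]>>COCC[C:2]1=[CH:3][O:5][N:8](C)[C@@H:9]1C(C)=O`. As drawn, from left to right, this step is a 1,3-dipolar cycloaddition of a nitrone to an alkyne. The new bonds are C9-C2 and O5-C3, while C9-N8 drops to a single bond and C2-C3 drops from a triple to a double bond. The product holds a ring of five atoms.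

The forecaster reasoned that the acetyl group on C9 should make the nitrone accept electron density from the alkyne. It reasoned that this should speed the addition. The forecaster thought that two pi bonds would turn into two new single bonds. It expected a strong release of energy, tempered by the lost conjugation of the acetyl group.

Now we need a convention for the numbers. Unless something else is named, an energy here is an electronic energy at ωB97M-V/def2-TZVP on geometries from B3LYP-D3(BJ)/def2-SVP in the gas phase and a barrier is counted from the separated molecules. On that footing the calculation arrives at a barrier that comes to 13.3 kcal/mol above the separated molecules, in electronic energy at ωB97M-V/def2-TZVP//B3LYP-D3(BJ)/def2-SVP in the gas phase. The blind forecast of 15.5 kcal/mol for the barrier in electronic energy above the separated molecules at ωB97M-V/def2-TZVP//B3LYP-D3(BJ)/def2-SVP in the gas phase lies 2.2 kcal/mol over the calculated value.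

Next we move through the kinds of energy. Zero-point energy enters with a barrier that comes to 14.3 kcal/mol above the separated molecules, in electronic energy with zero-point energy at ωB97M-V/def2-TZVP//B3LYP-D3(BJ)/def2-SVP in the gas phase. For enthalpy we have a barrier that comes to 13.9 kcal/mol above the separated molecules, in enthalpy at ωB97M-V/def2-TZVP//B3LYP-D3(BJ)/def2-SVP in the gas phase.

The free energy of activation is the gap in free energy between the saddle point and the starting molecules, the quantity that governs the rate. The harmonic treatment yields a barrier that comes to 27.1 kcal/mol above the separated molecules, in free energy (harmonic, 1 atm) at ωB97M-V/def2-TZVP//B3LYP-D3(BJ)/def2-SVP in the gas phase. The low-mode treatment yields a barrier that comes to 28.0 kcal/mol above the separated molecules, in free energy (low modes after Grimme, 1 atm) at ωB97M-V/def2-TZVP//B3LYP-D3(BJ)/def2-SVP in the gas phase. A change of standard state gives a barrier that comes to 25.2 kcal/mol above the separated molecules, in free energy (harmonic, 1 M) at ωB97M-V/def2-TZVP//B3LYP-D3(BJ)/def2-SVP in the gas phase. The same change with the low-mode treatment gives a barrier that comes to 26.1 kcal/mol above the separated molecules, in free energy (low modes after Grimme, 1 M) at ωB97M-V/def2-TZVP//B3LYP-D3(BJ)/def2-SVP in the gas phase.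

Now for the starting point of the count. A second zero gives a barrier that comes to 19.8 kcal/mol above the complex of the two partners, in electronic energy at ωB97M-V/def2-TZVP//B3LYP-D3(BJ)/def2-SVP in the gas phase. In free energy, the same zero gives a barrier that comes to 21.3 kcal/mol above the complex of the two partners, in free energy (low modes after Grimme, 1 atm) at ωB97M-V/def2-TZVP//B3LYP-D3(BJ)/def2-SVP in the gas phase.

The gap between the two zeros has a figure of its own. Counted from the complex of the two partners the barrier in electronic energy at B3LYP-D3(BJ)/def2-SVP in the gas phase is 8.7 kcal/mol higher than counted from the separated molecules. The depth of the complex is no sharp number here: in a double-zeta basis close partners borrow each other's basis functions, and that lowers both the complex and the transition state by a few kcal/mol against the separated molecules.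

Now let us see where the step leads. The path ends with a reaction energy that comes to -40.8 kcal/mol between the minima at the two ends of the path, in electronic energy at ωB97M-V/def2-TZVP//B3LYP-D3(BJ)/def2-SVP in the gas phase. The geometry method has a reaction energy that comes to -36.7 kcal/mol between the minima at the two ends of the path, in electronic energy at B3LYP-D3(BJ)/def2-SVP in the gas phase. The two sides show a reaction energy that comes to -50.8 kcal/mol between the separate, relaxed molecules of the two sides, in electronic energy at ωB97M-V/def2-TZVP//B3LYP-D3(BJ)/def2-SVP in the gas phase. The blind forecast of -36.0 kcal/mol for the reaction energy in electronic energy between the separate, relaxed molecules of the two sides at ωB97M-V/def2-TZVP//B3LYP-D3(BJ)/def2-SVP in the gas phase lies 14.8 kcal/mol over the calculated value.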